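Bonds to make and break in `C/[N:8]=[C:1](\c1cc(F)cc(F)c1)[O:5][c:9]1ccccc1>>C[N:8]([C:1](c1cc(F)cc(F)c1)=[O:5])[c:9]1ccccc1`: C9-N8 forms, C9-O5 breaks. As drawn, from left to right, this step is a Chapman rearrangement.

The reactant, `C/[N:8]=[C:1](/[O:5][c:9]1ccccc1)c1cc(F)cc(F)c1`, is an aryl imidate. Its hub is C1, which has three neighbours: N8 through a double bond, O5 through a single bond, and a phenyl ring that bears two fluorines, one on each position meta to the ring carbon attached to C1. N8 has a methyl group as its other substituent. O5 joins C1 to C9, and C9 is a ring carbon of a phenyl group with no substituent of its own. C9 passes from O5 to N8, two atoms that share C1 as a neighbour. In the product, `C[N:8]([C:1](=[O:5])c1cc(F)cc(F)c1)[c:9]1ccccc1`, an amide, N8 has three carbon neighbours: C1, C9 and the methyl carbon. O5 is left with one neighbour, C1. O5-C1 rises to a double bond, and C1-N8 drops to a single bond. Reactant and product are isomers, and each is drawn as a neutral molecule.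

No structure was relaxed in a solvent model: each such model acts on the gas-phase geometries as they are; the level is B3LYP-D3(BJ)/def2-SVP throughout, and the kind of energy is electronic; the zero of every barrier is the reactant at its lowest located minimum. For this step the calculation gives a barrier of 40.3 kcal/mol in the gas phase and of 39.5 kcal/mol in a conductor-like polarizable continuum model of toluene: a change of -0.8 kcal/mol. Taking the 151 counted steps of the class together, the median of the shifts is -1.1 kcal/mol, and -1.9 kcal/mol to -0.6 kcal/mol is the span of eight in ten; this step, itself counted, lies within that span. Turning to a further step of this class, the class's rule gives that step's barrier in the conductor-like model of toluene as the one in the gas phase less 1.1 kcal/mol; the margin on that is 0.8 kcal/mol, the span's greatest distance from the median; that margin is on the change of medium alone; at 0.8 kcal/mol the margin is over half of the median's 1.1 kcal/mol: the rule says which way the barrier shifts rather than how far. With this step's own numbers the rule reads 40.3 kcal/mol less 1.1 kcal/mol, or 39.2 kcal/mol; computed in the conductor-like model of toluene, the barrier is 39.5 kcal/mol; the two lie 0.3 kcal/mol apart, inside the margin; without the 1.1 kcal/mol of the rule the gap is 0.8 kcal/mol.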